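I start with the drawing: `[H]/N=[CH:8]\[CH:9]=O.C[CH2:2]C>>C[CH:2](C)[CH:9]=O.N=[CH2:8]`. C8 carries one hydrogen and the imine nitrogen. C9 sits next to it, with one hydrogen and the carbonyl oxygen. So C9-C8 joins an imine carbon to an aldehyde carbon. C2 is the central carbon of propane. Two methyl groups, one further hydrogen and H2 sit on it.

Now the bond list. I compare the two sides and find four changes. C2-H2 breaks. C9-C8 breaks. H2-C8 forms. C2-C9 forms. So two bonds form and two break. H2 moves from C2 to C8. C2 takes the place of C8 on C9. That is a swap of partners, and I commit to reading the step that way.

What stays? No bond to the nitrogen or the oxygen stands among the four changes. The carbonyl stays a carbonyl and the imine stays an imine. The two methyl groups stay on C2. The aldehyde group ends up on C2, which gives `C[CH:2](C)[CH:9]=O`. C8 leaves with its nitrogen and now holds two hydrogens, its own and H2, which gives `C=N`. At the transition state the reacting atoms form a ring of four atoms.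

From the structures alone, what should this step cost? The forecaster reasoned that the four-atom array would offer no cyclic stabilization. The forecaster argued that the carbon-carbon bond to be broken was strong and unactivated. The forecaster reasoned that one carbon-carbon and one carbon-hydrogen bond would be traded for the same pair. The forecaster concluded that the barrier would be paid almost entirely by forbiddenness.

And the sequence? The forecaster thought C8 would be electrophilic. The forecaster reasoned that the secondary hydrogen of propane would be the most hydridic one available. H2-C8 should therefore change before C2-C9. The forecaster reasoned that C9-C8 would loosen only once H2 had largely moved. The forecaster pictured a single saddle point and then a distinct second phase of carbon-carbon reorganization. That would make a path in two stages. The forecaster judged that the transition state would lie central for an exchange of like bonds.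

Time for the calculation. Energies are given in electronic energy at B3LYP-D3(BJ)/def2-SVP in the gas phase, unless something else is named, and a barrier is counted from the complex of the two partners. The bond orders are of Wiberg's kind, in the IAO basis.

I walk the path from the reactant end. At each stop I want one energy, four lengths and four bond orders. I read them as a set, the two forming bonds and the two breaking ones. Where do the four bonds stand on the climb? 26% into the stretch of the path in which the bonds change, the electronic energy at B3LYP-D3(BJ)/def2-SVP in the gas phase stands at 45.5 kcal/mol above the complex of the two partners; H2-C8 is 1.93 Å long (bond order 0.02), C2-C9 is 2.16 Å long (0.15), C2-H2 is 1.11 Å long (0.69), C9-C8 is 1.69 Å long (0.82).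

Now the summit. The path tops out in a barrier in electronic energy above the complex of the two partners at B3LYP-D3(BJ)/def2-SVP in the gas phase that comes to 77.8 kcal/mol. Beside it stands a barrier in electronic energy above the complex of the two partners at ωB97M-V/def2-TZVP//B3LYP-D3(BJ)/def2-SVP in the gas phase that comes to 79.3 kcal/mol. On the height: the blind forecast of 68.0 kcal/mol for the barrier in electronic energy above the complex of the two partners at B3LYP-D3(BJ)/def2-SVP in the gas phase was 9.8 kcal/mol too low.

Where in the stretch does this saddle point lie? The transition state comes at 52% of the stretch of the path in which the bonds change. The blind forecast that the transition state would be central holds: judged by how far the bond changes have come, the transition state is central.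

Now each bond on its own. I take the two bonds to H2 as one pair. C2-H2 reaches half of its change at 43% of the stretch of the path in which the bonds change; H2-C8 reaches half of its change at 61% of that stretch. The two carbon-carbon bonds make the other pair. C2-C9 reaches half of its change at 53% of that stretch; C9-C8 reaches half of its change at 51% of that stretch. How do those two run along the path? Along the path C9-C8 and C2-C9 change together. Next, the sequence: the blind forecast that H2-C8 would change before C2-C9 along the path has the numbers leaning against it: they put C2-C9 ahead, though not by enough on every measure for a firm call. The guess that C9-C8 would loosen only once H2 had largely moved does not hold: C9-C8 is half broken before H2-C8 is half formed. The forecast that the path would run in two stages does not hold: along the path the bonds change in one stage.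

One stop remains. What do the four bonds show beyond the saddle point? 99% into the stretch of the path in which the bonds change, the electronic energy at B3LYP-D3(BJ)/def2-SVP in the gas phase stands at 23.5 kcal/mol above the complex of the two partners; H2-C8 is 1.10 Å long (bond order 0.85), C2-C9 is 1.57 Å long (0.93), C2-H2 is 2.02 Å long (0.01), C9-C8 is 2.35 Å long (0.06). At 99% of that stretch the path is not yet at its end: the energy there lies 24.3 kcal/mol above the minimum at the product end of the path. The calculation gives a reaction energy of -0.8 kcal/mol in electronic energy between the minima at the two ends of the path at B3LYP-D3(BJ)/def2-SVP in the gas phase.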